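Given `C/[NH+:4]=[C-:6]/[CH2:8][C:7](=O)O>>C[NH:4][C:6]([C:7](=O)O)=[CH2:8]`, which bonds have to be made and broken, and how high is the barrier of the step? The class of this step gathers steps that start from one molecule, drawn from a public data set and recomputed at one level, in each of which, as here, a carbon-carbon bond forms, a carbon-carbon bond breaks, a carbon-carbon single bond becomes a double bond and a carbon-nitrogen double bond becomes a single bond. The sorting looks at the changing bonds and at which of them share an atom, at nothing beyond in the molecule; the members hold up to 9 non-hydrogen atoms.

The bond to be made is C7-C6, and the bond to be broken is C7-C8. N4-C6 drops to a single bond and C6-C8 rises to a double bond. The reactant is an open chain in which N4 is bonded to C6, C6 to C8, and C8 to C7. N4 carries a methyl group and one hydrogen and bears a formal positive charge. C6 bears a formal negative charge and carries no hydrogen, and its two neighbours are N4 and C8. C8 is a methylene carbon. C7 is the carbon of a carboxylic acid group. The two formal charges sit on adjacent atoms, and the molecule as a whole is neutral. At the saddle point C6, C7 and C8 form a ring of three atoms, and N4 lies outside it. The product carries no formal charges: the carboxylic acid group now stands on C6, C8 is a methylene end double-bonded to C6, and N4 is a secondary amine nitrogen.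

One level throughout, B3LYP-D3(BJ)/def2-SVP, gas phase, geometries and harmonic frequencies included; in this class one molecule passes through the saddle point; each barrier is taken from the minimum at the reactant end of the path. The energy that vibrations keep at absolute zero, the zero-point energy, differs between starting point and saddle point: that difference is added to the electronic barrier. -1.6 kcal/mol: that is the correction of this step, whose barrier is 29.0 kcal/mol in electronic energy and 27.4 kcal/mol with zero-point energy. Four in five of 114 counted steps of the class show a correction from -2.2 kcal/mol to -1.3 kcal/mol, median -1.7 kcal/mol; this step's correction lies inside that range. A margin of 0.5 kcal/mol around the electronic barrier less 1.7 kcal/mol took in at least four in five of these steps: keep it for a further step. Here: 29.0 kcal/mol less 1.7 kcal/mol leaves 27.3 kcal/mol, against 27.4 kcal/mol computed: 0.1 kcal/mol apart, inside the margin.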